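`Clc1cc(Cl)c[n:6]c1.C1CC1[C:7](=[O:2])[O:9][OH:3]`

Notes for later, starting with the drawing. N6 is the ring nitrogen, and its two neighbours are ring carbons that bear hydrogen. Each of those neighbours is bonded to a carbon that bears chlorine. On the other partner, O3 is the terminal peroxide oxygen and carries H3. O9 links O3 to C7, and C7 carries the doubly bonded O2 and the cyclopropyl group.

The step as drawn: `Clc1cc(Cl)c[n:6]c1.C1CC1[C:7](=[O:2])[O:9][OH:3]>>Clc1cc(Cl)c[n+:6]([O-:3])c1.C1CC1[C:7]([OH:2])=[O:9]`

The step drawn here, read from left to right, is an oxidation of a pyridine at nitrogen to its N-oxide by a peracid.

Reading the two sides, N6-O3 and H3-O2 form, while O3-H3 and O3-O9 break. On the acid side, C7-O2 drops to a single bond and O9-C7 rises to a double bond.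

The forecaster reasoned that the chlorines would withdraw electron density from the ring. The N6 lone pair should then be less available, with the barrier sitting higher than for the unsubstituted ring. It judged that the cyclopropyl group would do little to the peroxide bond. The forecaster reasoned that trading a weak oxygen-oxygen bond for a strong nitrogen-oxygen bond would make the step downhill. It expected the electron-poor ring to temper that release of energy.

Now the climb itself. Here the level is ωB97M-V/def2-TZVP//B3LYP-D3(BJ)/def2-SVP in the gas phase, energies are told in electronic energy and a barrier is measured from the separated molecules, save where something else is named. The calculation gives a barrier of 26.4 kcal/mol at ωB97M-V/def2-TZVP//B3LYP-D3(BJ)/def2-SVP in the gas phase, in electronic energy, above the separated molecules. The blind forecast of 21.0 kcal/mol for the barrier in electronic energy above the separated molecules at ωB97M-V/def2-TZVP//B3LYP-D3(BJ)/def2-SVP in the gas phase came out 5.4 kcal/mol too low.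

Next, the kind of energy. Zero-point energy is the vibrational energy that a molecule retains in its lowest vibrational state. With that term included, the saddle point has a barrier of 26.0 kcal/mol at ωB97M-V/def2-TZVP//B3LYP-D3(BJ)/def2-SVP in the gas phase, in electronic energy with zero-point energy, above the separated molecules. Enthalpy comes next, with a barrier of 26.1 kcal/mol at ωB97M-V/def2-TZVP//B3LYP-D3(BJ)/def2-SVP in the gas phase, in enthalpy, above the separated molecules. Free energy brings a barrier of 36.7 kcal/mol at ωB97M-V/def2-TZVP//B3LYP-D3(BJ)/def2-SVP in the gas phase, in free energy (harmonic, 1 atm), above the separated molecules. Treating the low modes after Grimme gives a barrier of 38.5 kcal/mol at ωB97M-V/def2-TZVP//B3LYP-D3(BJ)/def2-SVP in the gas phase, in free energy (low modes after Grimme, 1 atm), above the separated molecules. Changing the standard state brings a barrier of 34.8 kcal/mol at ωB97M-V/def2-TZVP//B3LYP-D3(BJ)/def2-SVP in the gas phase, in free energy (harmonic, 1 M), above the separated molecules. The same change with the Grimme treatment brings a barrier of 36.6 kcal/mol at ωB97M-V/def2-TZVP//B3LYP-D3(BJ)/def2-SVP in the gas phase, in free energy (low modes after Grimme, 1 M), above the separated molecules.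

Then the starting point of the count. The other zero is the complex that the two molecules form. There the calculation has a barrier of 33.8 kcal/mol at ωB97M-V/def2-TZVP//B3LYP-D3(BJ)/def2-SVP in the gas phase, in electronic energy, above the complex of the two partners. Its free-energy counterpart is a barrier of 33.4 kcal/mol at ωB97M-V/def2-TZVP//B3LYP-D3(BJ)/def2-SVP in the gas phase, in free energy (harmonic, 1 M), above the complex of the two partners. Counted from the complex of the two partners the barrier in electronic energy at B3LYP-D3(BJ)/def2-SVP in the gas phase is 12.2 kcal/mol higher than counted from the separated molecules. One caution: in a basis of this size each partner borrows the other's basis functions once the two are close, which lowers the complex and the transition state by a few kcal/mol against the separated molecules (basis-set superposition).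

Where does the step lead? The step has a reaction energy of -19.1 kcal/mol at ωB97M-V/def2-TZVP//B3LYP-D3(BJ)/def2-SVP in the gas phase, in electronic energy, between the separate, relaxed molecules of the two sides. The blind forecast of -35.0 kcal/mol for the reaction energy in electronic energy between the separate, relaxed molecules of the two sides at ωB97M-V/def2-TZVP//B3LYP-D3(BJ)/def2-SVP in the gas phase came out 15.9 kcal/mol too low. Its path has a reaction energy of -24.1 kcal/mol at ωB97M-V/def2-TZVP//B3LYP-D3(BJ)/def2-SVP in the gas phase, in electronic energy, between the minima at the two ends of the path. A second value for that path is a reaction energy of -26.3 kcal/mol at B3LYP-D3(BJ)/def2-SVP in the gas phase, in electronic energy, between the minima at the two ends of the path.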